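`CO[C:2](=O)[C@@:5]1(C)[CH:7]=[CH:8][CH:3]=[C:4]1OC(C)C>>CO[C:2](=O)[C@@H:7]1[C:5](C)=[C:4](OC(C)C)[CH:3]=[CH:8]1`

`CC[C:4]1=[CH:3][CH:8]=[CH:7][C@:5]1(C)[C:2](=O)OC>>CC[C:4]1=[C:5](C)[C@@H:7]([C:2](=O)OC)[CH:8]=[CH:3]1`

One class holds both reactions shown: taken from left to right as drawn, either one is a [1,5]-sigmatropic shift of an acyl group around a cyclopentadiene ring.

The isopropoxy member and the ethyl member share a ring of five carbon atoms and a methyl ester group. The carbonyl carbon of that ester is C2, and the ring atoms are C5, C7, C8, C3 and C4. On the left-hand side of each reaction, C5 carries a methyl group and C2. On the right-hand side, C5 carries the methyl group, and C7 carries C2 and a hydrogen. In both reactions C2-C7 forms and C2-C5 breaks. C5-C4 rises to a double bond and C8-C3 rises to a double bond, while C7-C8 drops to a single bond and C3-C4 drops to a single bond. The one group changed from member to member stands on C4: an isopropoxy group, bound through its oxygen, in the isopropoxy member, and an ethyl group in the ethyl member. It stands on C4 on both sides of each reaction. C4 is therefore an atom whose own ring bonds change, next to C5, the ring end of the lost bond, and two bonds from C7, the ring end of the new bond.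

Reactants and products keep the structures optimised at B3LYP-D3(BJ)/def2-SVP, where their harmonic frequencies are computed as well; right-hand side less left-hand side, taken between the reactant and the product, each at its lowest located minimum: that is either member's reaction energy; the level B3LYP-D3(BJ)/def2-SVP and the gas phase are common to the four reaction energies; reaction energies are ranked with their signs, the more negative being the lower, and not ranked at 1.0 kcal/mol or less apart; in the zero-point-corrected energy each molecule's electronic energy is raised by the zero-point energy of its harmonic vibrations.

In electronic energy the isopropoxy member shows a reaction energy of -0.2 kcal/mol, the ethyl member one of -1.7 kcal/mol, so that the ethyl member lies 1.5 kcal/mol lower.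

The isopropoxy member has a reaction energy of -0.6 kcal/mol in the zero-point-corrected energy, the ethyl member one of -2.0 kcal/mol; the two differ by 1.4 kcal/mol, with the ethyl member the lower.

On paper, the ethyl member's reaction forwards and the isopropoxy member's backwards add up to an exchange, whose energy is the ethyl member's reaction energy less the isopropoxy member's.

The step from electronic energy to the zero-point-corrected energy changes the reaction energy of the isopropoxy member by -0.4 kcal/mol and that of the ethyl member by -0.3 kcal/mol; that takes the difference from -1.5 kcal/mol to -1.4 kcal/mol: a change of 0.1 kcal/mol.

In this class, where 126 pairs of 121 reactions are counted, signs aside, the median is 0.2 kcal/mol for a reaction energy's shift and 0.1 kcal/mol for a difference's change, and 0.2 kcal/mol bounds the change in eight pairs out of ten; ranking is possible in electronic energy for 60 pairs: in the zero-point-corrected energy the ranking comes out the same in 56, opposite in none, too close to call in 4; this pair is part of that count.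

In the case of one more pair from this class, take the difference as it stands in electronic energy and use that value in the zero-point-corrected energy: eight pairs out of ten stay within 0.2 kcal/mol; of the 60 ranked pairs the ranking survives in 56; single reaction energies are shifted at least twice as much, 0.2 kcal/mol against 0.1 kcal/mol in the median; agreement between the two settings is counted; the accuracy of the harmonic treatment is a separate matter.

This pair: a change of 0.1 kcal/mol in the difference, within the 0.2 kcal/mol that covers eight pairs in ten; the ethyl member stays the lower member, in electronic energy and in the zero-point-corrected energy.

How often such an estimate holds was counted on some computed cases of the class; for further cases it may hold less often.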